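On the left of `C/[C:9](=[CH:7]/[CH:8]=[N:1]/c1ccoc1)[O:5][SiH:6](C)C>>C[C:9](/[CH:7]=[CH:8]\[N:1](c1ccoc1)[SiH:6](C)C)=[O:5]`, a silicon atom, Si6, carries two methyl groups and one hydrogen and sits on O5. O5 in turn sits on C9, which also bears a methyl group and is doubly bonded to C7. C7 is singly bonded to C8, and C8 is doubly bonded to N1, which carries a furan ring through one of its carbon atoms. On the right, the silyl group stands on N1 and C9 is a carbonyl carbon. The step drawn here, read from left to right, is a 1,5-shift of a silyl group from oxygen to nitrogen. N1-Si6 forms and O5-Si6 breaks. C8-C7 rises to a double bond, as does C9-O5, while N1-C8 and C7-C9 each drop to a single bond. The chain O5, C9, C7, C8, N1 links the old silicon site to the new one.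

What remains open cannot be read from the drawing. How high does the saddle point between these two structures lie? Does that height depend on the kind of energy quoted? From which minimum is the count made? Where does the step end in energy relative to its start?

What follows is electronic energy at ωB97M-V/def2-TZVP on geometries from B3LYP-D3(BJ)/def2-SVP in the gas phase wherever nothing else is named, with each barrier counted from the reactant at its lowest located minimum. In those terms the step has a 4.9 kcal/mol barrier in electronic energy above the reactant at its lowest located minimum at ωB97M-V/def2-TZVP//B3LYP-D3(BJ)/def2-SVP in the gas phase. Beside this figure stand several others for the same saddle point. Zero-point energy is the energy of vibration that a molecule retains at absolute zero. With that term included, the step has a 5.4 kcal/mol barrier in electronic energy with zero-point energy above the reactant at its lowest located minimum at ωB97M-V/def2-TZVP//B3LYP-D3(BJ)/def2-SVP in the gas phase. The next kind of energy is enthalpy, and here the calculation reports a 4.5 kcal/mol barrier in enthalpy above the reactant at its lowest located minimum at ωB97M-V/def2-TZVP//B3LYP-D3(BJ)/def2-SVP in the gas phase.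

The harmonic treatment yields a 7.3 kcal/mol barrier in free energy (harmonic, 1 atm) above the reactant at its lowest located minimum at ωB97M-V/def2-TZVP//B3LYP-D3(BJ)/def2-SVP in the gas phase. Going from electronic energy to free energy (harmonic, 1 atm) at B3LYP-D3(BJ)/def2-SVP in the gas phase raises the barrier, counted from the reactant at its lowest located minimum, by 2.4 kcal/mol. Taking the low modes after Grimme, the same saddle point carries a 6.5 kcal/mol barrier in free energy (low modes after Grimme, 1 atm) above the reactant at its lowest located minimum at ωB97M-V/def2-TZVP//B3LYP-D3(BJ)/def2-SVP in the gas phase. Going from electronic energy to free energy (low modes after Grimme, 1 atm) at B3LYP-D3(BJ)/def2-SVP in the gas phase raises the barrier, counted from the reactant at its lowest located minimum, by 1.7 kcal/mol. The standard state remains. With the harmonic treatment it brings a 7.3 kcal/mol barrier in free energy (harmonic, 1 M) above the reactant at its lowest located minimum at ωB97M-V/def2-TZVP//B3LYP-D3(BJ)/def2-SVP in the gas phase. With low modes after Grimme, the figure is a 6.5 kcal/mol barrier in free energy (low modes after Grimme, 1 M) above the reactant at its lowest located minimum at ωB97M-V/def2-TZVP//B3LYP-D3(BJ)/def2-SVP in the gas phase.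

One more choice lies in the zero of the count. The minimum at the reactant end of the path is a starting point of its own. Back in electronic energy, the path from there has a 4.9 kcal/mol barrier in electronic energy above the minimum at the reactant end of the path at ωB97M-V/def2-TZVP//B3LYP-D3(BJ)/def2-SVP in the gas phase.

The last question concerns where the step leads. The path has a reaction energy in electronic energy between the minima at the two ends of the path at B3LYP-D3(BJ)/def2-SVP in the gas phase that comes to 0.7 kcal/mol. The step shows a reaction energy in electronic energy between the minima at the two ends of the path at ωB97M-V/def2-TZVP//B3LYP-D3(BJ)/def2-SVP in the gas phase that comes to 0.8 kcal/mol.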